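`C[N:2](C)[C:7][CH2:1]C1CCCC1`

A dimethylamino group sits on C7 and a cyclopentyl group on the neighbouring C1 in the reaction as drawn, `C[N:2](C)[C:7][CH2:1]C1CCCC1>>C[N:2](C)/[CH:7]=[CH:1]\C1CCCC1`.

As drawn, from left to right, this step is a 1,2-shift of hydrogen in a singlet carbene.

The reactant is one molecule and so is the product, and the two are isomers, each with nine carbons and one nitrogen. In the reactant, C7 is the carbene carbon. It has two neighbours as drawn, N2 and C1, and it carries no hydrogen. N2 bears the two methyl groups besides its bond to C7. C1 is a methylene carbon: it holds two hydrogens, one of them named H1, and it links C7 to the five-membered ring of the cyclopentyl group. That ring is all carbon and stands one atom away from C7.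

Of the two hydrogens on C1, H1 is the one that shifts. The H1-C1 bond breaks and the H1-C7 bond forms, so this hydrogen ends up on the neighbouring carbon. The C1-C7 bond rises to a double bond. The heavy atoms stay linked in the same sequence: nitrogen, C7, C1, ring. The two methyl groups and the ring take part in none of the bonds that change as drawn.

In the product, the new double bond joins C7 and C1; C7 now bears N2 and the former H1, and C1 bears its remaining hydrogen and the cyclopentyl group. The drawing puts the dimethylamino group and the cyclopentyl group on the same side of that double bond.

Geometries from B3LYP-D3(BJ)/def2-SVP; on them electronic energies in the gas phase, barriers from the reactant at its lowest located minimum. This step's barrier reads 31.9 kcal/mol at B3LYP-D3(BJ)/def2-SVP and 34.2 kcal/mol at ωB97M-V/def2-TZVP, a move by +2.3 kcal/mol. In its class, 117 steps computed alike, the same change comes to +0.8 kcal/mol in the median and to between -0.7 kcal/mol and +2.2 kcal/mol in eight of ten: this step lies over the upper end of that span. For a next step of this class computed alike: add the class's median to the barrier at B3LYP-D3(BJ)/def2-SVP and allow for 1.5 kcal/mol: in eight of ten or more of these steps the sum lay that near the barrier at ωB97M-V/def2-TZVP. For this step the sum is 32.7 kcal/mol and the barrier at ωB97M-V/def2-TZVP 34.2 kcal/mol: 1.5 kcal/mol apart, within the allowance; the allowance is the longer of the span's two sides, so a step beyond the span's nearer end can still lie within the allowance; taken as it is, the barrier at B3LYP-D3(BJ)/def2-SVP misses that at ωB97M-V/def2-TZVP by 2.3 kcal/mol; this step is one of the 117 steps counted.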